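`O=C[C:9]([CH:4]=[CH2:1])=[CH2:3].Fc1ccc([CH:8]=[O:7])cc1`

Ring first: six reacting atoms at the saddle point, C1, C4, C9, C3, O7 and C8, in the step `O=C[C:9]([CH:4]=[CH2:1])=[CH2:3].Fc1ccc([CH:8]=[O:7])cc1>>O=C[C:9]1=[CH:4][CH2:1][C@@H:8](c2ccc(F)cc2)[O:7][CH2:3]1`. The shape of that transition state is exo. The step drawn here, read from left to right, is a hetero-Diels-Alder reaction of a diene with a heterodienophile.

Reading the left side: C1, C4, C9 and C3 make up the diene, with C1 and C3 as its two methylene ends and the formyl group standing on C9. The aldehyde of the second molecule brings C8 and O7, and the fluorophenyl ring stands on C8. Two bonds form: C1-C8 is a new carbon-carbon bond and C3-O7 a new carbon-oxygen bond. In the drawn product C4-C9 rises to a double bond, while C1-C4, C9-C3 and C8-O7 each drop to a single bond. The formyl group stays on C9.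

The saddle point and the minima on both sides were optimised at B3LYP-D3(BJ)/def2-SVP. Every other level in these notes is a single point on those geometries. Open questions for later me: how high is the barrier at the geometry's own level, what is the reaction energy there, and how far do both numbers differ from level to level?

Convention for these notes: read every energy as electronic energy at B3LYP-D3(BJ)/def2-SVP in the gas phase unless the sentence names something else, and every barrier as measured from the separated molecules. For the geometry's own level, the calculation has a barrier of 18.4 kcal/mol above the separated molecules, in electronic energy at B3LYP-D3(BJ)/def2-SVP in the gas phase. Over the whole step there is a reaction energy of -25.5 kcal/mol between the separate, relaxed molecules of the two sides, in electronic energy at B3LYP-D3(BJ)/def2-SVP in the gas phase.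

Now the single points, one functional after another, starting with B3LYP/6-31G(d). That single point comes to a barrier of 25.4 kcal/mol above the separated molecules, in electronic energy at B3LYP/6-31G(d)//B3LYP-D3(BJ)/def2-SVP in the gas phase. Its counterpart for the whole step is a reaction energy of -19.1 kcal/mol between the separate, relaxed molecules of the two sides, in electronic energy at B3LYP/6-31G(d)//B3LYP-D3(BJ)/def2-SVP in the gas phase. Set against B3LYP-D3(BJ)/def2-SVP, B3LYP/6-31G(d)//B3LYP-D3(BJ)/def2-SVP raises the barrier, counted from the separated molecules, by 7.0 kcal/mol, both in electronic energy in the gas phase.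

Next functional: PBE0-D3(BJ)/def2-SVP. Here the saddle point stands at a barrier of 16.1 kcal/mol above the separated molecules, in electronic energy at PBE0-D3(BJ)/def2-SVP//B3LYP-D3(BJ)/def2-SVP in the gas phase. The two sides of the step are then separated by a reaction energy of -34.5 kcal/mol between the separate, relaxed molecules of the two sides, in electronic energy at PBE0-D3(BJ)/def2-SVP//B3LYP-D3(BJ)/def2-SVP in the gas phase. Set against B3LYP-D3(BJ)/def2-SVP, PBE0-D3(BJ)/def2-SVP//B3LYP-D3(BJ)/def2-SVP lowers the barrier, counted from the separated molecules, by 2.3 kcal/mol, both in electronic energy in the gas phase.

Last come two single points that share a functional, taken one basis set after the other. The first, M06-2X/6-311+G(d,p), yields a barrier of 21.6 kcal/mol above the separated molecules, in electronic energy at M06-2X/6-311+G(d,p)//B3LYP-D3(BJ)/def2-SVP in the gas phase. For the whole step it yields a reaction energy of -28.5 kcal/mol between the separate, relaxed molecules of the two sides, in electronic energy at M06-2X/6-311+G(d,p)//B3LYP-D3(BJ)/def2-SVP in the gas phase. Set against B3LYP-D3(BJ)/def2-SVP, M06-2X/6-311+G(d,p)//B3LYP-D3(BJ)/def2-SVP raises the barrier, counted from the separated molecules, by 3.2 kcal/mol, both in electronic energy in the gas phase.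

The second, M06-2X/def2-TZVP, yields a barrier of 22.6 kcal/mol above the separated molecules, in electronic energy at M06-2X/def2-TZVP//B3LYP-D3(BJ)/def2-SVP in the gas phase. Its value for the whole step is a reaction energy of -27.7 kcal/mol between the separate, relaxed molecules of the two sides, in electronic energy at M06-2X/def2-TZVP//B3LYP-D3(BJ)/def2-SVP in the gas phase. Set against B3LYP-D3(BJ)/def2-SVP, M06-2X/def2-TZVP//B3LYP-D3(BJ)/def2-SVP raises the barrier, counted from the separated molecules, by 4.2 kcal/mol, both in electronic energy in the gas phase.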